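Which bonds between the labelled atoms must be broken and made in the step `C[Si](C)(C)[C@H:2]1[C:4](=O)[CH:3]=[C:5]1C(F)(F)F>>C[Si](C)(C)/[CH:2]=[C:5](/C(F)(F)F)[CH:3]=[C:4]=O`, and what stands at those atoms? As drawn, from left to right, this step is an electrocyclic ring opening of a cyclobutenone to a vinylketene. C4-C2 breaks, and no two atoms become bonded that are unbonded in the reactant. The other changes are ones of bond order: C4-C3 rises to a double bond, C5-C2 rises to a double bond, and C3-C5 drops to a single bond. The reactant is a four-membered ring in which C2 is joined to C4 and C5, and C3 is joined to C4 and C5. C4 is the carbonyl carbon of the ring and bears the oxygen. C2 bears a hydrogen and the trimethylsilyl group, C3 bears a hydrogen, and C5 bears the trifluoromethyl group. The product is an open chain with two new ends: C4 is a ketene carbon with double bonds to oxygen and C3, and C2 is an alkene terminus with a double bond to C5. Counted from the minimum at the reactant end of the path: electronic energies, gas phase, geometries from B3LYP-D3(BJ)/def2-SVP throughout. At B3LYP-D3(BJ)/def2-SVP this step's barrier is 22.8 kcal/mol, at B3LYP-D3(BJ)/def2-TZVP 20.2 kcal/mol: a move by -2.6 kcal/mol. Eight of ten of the 127 steps of its class computed alike show a move between -1.9 kcal/mol and -1.1 kcal/mol, with a median of -1.4 kcal/mol: this step lies under the lower end of that span. Take what B3LYP-D3(BJ)/def2-SVP gives for the barrier of a next step computed alike, add the class's median, and the result estimates the B3LYP-D3(BJ)/def2-TZVP barrier within an allowance of 0.5 kcal/mol: among the steps counted the allowance covered eight of ten or more. Left as they are, this step's two barriers are 2.6 kcal/mol apart; the sum comes to 21.4 kcal/mol with the median, 1.2 kcal/mol away: outside the allowance. This step belongs to the 127 steps counted.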